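As drawn, one carbon carries a hydroxyl group, a methylamino group and a vinyl group, and in the partner molecule a carbon stands between oxygen and nitrogen: `O=[C:10]=[NH:2].C=[CH:3][CH:7]([OH:8])[NH:1]C>>C=[CH:3][C:10](=O)[NH2:2].C[NH:1][CH:7]=[O:8]`.

In this step a carbon-carbon bond forms, a hydrogen-nitrogen bond forms, a carbon-carbon bond breaks, a hydrogen-oxygen bond breaks, a carbon-oxygen single bond becomes a double bond and a carbon-nitrogen double bond becomes a single bond; the steps of its class, steps that start from two molecules, taken from a public data set and computed anew, all share this pattern of bonds between the same elements. Membership goes by the changing bonds and by which of them share an atom, not by what else the molecules bear; the largest member has 10 non-hydrogen atoms.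

Of the two molecules, `[NH:2]=[C:10]=O` is isocyanic acid: C10 bears a doubly bonded oxygen and a doubly bonded N2, and N2 carries one hydrogen. In the other, `C=[CH:3][CH:7]([OH:8])[NH:1]C`, four substituents stand on C7: the hydroxyl group made up of O8 and H8, the methylamino group attached through N1, the vinyl group attached through C3, and one hydrogen. N1 bears a methyl group and one hydrogen. C3 is the inner carbon of the vinyl group, with one hydrogen and a doubly bonded methylene end.

Between these atoms, C10-C3 forms and C7-C3 breaks, which gives C3 a new partner in C10. O8-H8 breaks and N2-H8 forms, with H8 the same hydrogen in both bonds. C7-O8 rises to a double bond, and C10-N2 drops to a single bond. At the saddle point, C3, C7, O8, H8, N2 and C10 make up a ring of six reacting atoms, and N1 lies outside it, attached to C7.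

The products are `C=[CH:3][C:10]([NH2:2])=O`, acrylamide, in which C10 now bears the vinyl group and an amino group with two hydrogens on N2, and `C[NH:1][CH:7]=[O:8]`, a formamide in which C7 bears one hydrogen, the doubly bonded O8 and N1.

Both barriers count from the separated molecules, at B3LYP-D3(BJ)/def2-SVP, with geometries and harmonic frequencies of that level, as ideal gases at 298.15 K and 1 atm each; in this class two molecules meet at the saddle point. Zero-point energy, thermal enthalpy and entropy all change on the way up; the first two changes, and minus the temperature times the third, make the electronic barrier a free energy of activation. This step's barrier is 34.3 kcal/mol in electronic energy and 47.8 kcal/mol in free energy: a correction of +13.5 kcal/mol. Two molecules become one unit at the saddle point, so free motion turns into vibration: the entropy term alone comes to +13.5 kcal/mol. 129 steps counted for the class: a median correction of +11.1 kcal/mol, four in five between +9.9 kcal/mol and +12.4 kcal/mol; this step's correction lies over that range. A margin of 1.3 kcal/mol around the electronic barrier plus 11.1 kcal/mol took in at least four in five of these steps: keep it for a further step. This step's own sum, 45.4 kcal/mol, misses the computed 47.8 kcal/mol by 2.4 kcal/mol: outside the margin. On the same geometries the more reliable ωB97M-V/def2-TZVP gives this step an electronic barrier of 46.2 kcal/mol.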